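Student: How do I work out what happens in this hydrogen shift, and how high and where its saddle point stands?

Here is the problem in full. The reaction is `CC1(/[N:8]=[CH:6]\N)CC1O>>CC1([NH:8][C-:6]=[NH2+])CC1O`. Barriers are counted from the reactant as the data set optimised it on its own; unless something else is named they are given in electronic energy, in the gas phase, at B3LYP-D3/TZVP. The energies are the RGD1 data set's own, at B3LYP-D3/TZVP; the set assigned the saddle point to this reaction with a trained classifier and reports no path followed from it at a DFT level; bond orders and charges are ours, at B3LYP-D3(BJ)/def2-SVP on the data set's geometries. Wanted are the barrier in that convention and the position of the transition state between the two sides.

Let us read the structures. In the reactant, C6 carries three things: a double bond to N8, a single bond to an amino group, and the hydrogen H6. N8 has no hydrogen; its other bond goes to the ring carbon of the cyclopropane that also bears the methyl group. In the product, the former H6 sits on N8, C6-N8 has dropped to a single bond, and C6 is drawn with a negative formal charge and a double bond to the former amino nitrogen, which is now positive. The cyclopropane, its methyl group and its hydroxyl group are drawn alike on both sides.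

So C6-H6 breaks and N8-H6 forms. C6 and N8 are neighbours, so the three reacting atoms form a ring of three at the saddle point. Where does H6 stand between its two partners there? The calculation gives N8-H6 at 1.26 Å and C6-H6 at 1.28 Å at the transition state.

How much bonding does each contact hold? A word on the measure: bond orders are Wiberg bond orders in the IAO basis and charges are IAO charges, at B3LYP-D3(BJ)/def2-SVP on the data set's geometries. The calculation gives N8-H6 with a bond order of 0.41 at the transition state and C6-H6 with a bond order of 0.47. As shares of each bond's change, N8-H6 stands at 44% of its change in bond order, and C6-H6 stands at 49% of its change in bond order. What of the bond between the two heavy atoms? There the calculation finds C6-N8 with a bond order of 1.57.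

Does H6 carry charge in this picture? The calculation puts 0.29 e on H6, beside -0.09 e on C6 and -0.36 e on N8.

Where, then, does the saddle point stand between the two sides? Over the two bonds, on average the two forming and breaking bonds stand at 47% of their change in bond order, and the saddle point is central.

Now the energies. How do the two sides compare? The calculation gives a reaction energy of 22.1 kcal/mol in electronic energy at B3LYP-D3/TZVP in the gas phase (between the molecules of the two sides, each as the data set optimised it on its own). How high is the climb? It comes out as a barrier of 72.7 kcal/mol in electronic energy at B3LYP-D3/TZVP in the gas phase (above the reactant as the data set optimised it on its own). For the way back the calculation gives a 50.5 kcal/mol reverse barrier in electronic energy at B3LYP-D3/TZVP in the gas phase (above the product as the data set optimised it on its own).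

The answer: a barrier of 72.7 kcal/mol in electronic energy at B3LYP-D3/TZVP in the gas phase (above the reactant as the data set optimised it on its own); a central transition state.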